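Student: How close can somebody come to this carbamoyl shift by looking at the structures alone?

Let us begin with what the forecaster could see. It had the reactant `[H]/[N:5]=[CH:1]\[CH2:8][C:9](N)=O` and the product `N[C:9](=O)[NH:5][CH:1]=[CH2:8]`, the list of bonds that change, and the method that was going to be used. It had none of the calculation's numbers. From the drawings anyone can read the outline. In the reactant, C9 of the amide group is bonded to the methylene carbon C8, which is bonded to C1, and C1 carries a double bond to N5. In the product, C9 is bonded to N5. C9-N5 forms and C8-C9 breaks. C8-C1 rises to a double bond, and C1-N5 drops to a single bond. The reacting atoms C9, C8, C1 and N5 form a ring of four atoms at the transition state.

Now the reasoning. The forecaster reasoned that a shift of this kind would be very costly for a saturated carbon group. It thought that a carbonyl carbon should migrate at a smaller price, since an empty orbital on C9 could accept the lone pair of N5 while C8 departs. The forecaster argued that two things would keep the barrier up all the same. The small ring was expected to cost energy. The amino group on C9 was expected to make that carbon a weak electrophile. As for geometry, the forecaster thought that the ring would force both partial bonds to be tight and alike in extent. It expected both bond orders to be strongly reorganised, and on that reasoning it guessed a central transition state.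

Bond orders (Wiberg, IAO basis) and IAO charges are ours, at B3LYP-D3(BJ)/def2-SVP on the geometries of the RGD1 data set. The saddle point and the energies are that set's own: electronic energies at B3LYP-D3/TZVP in the gas phase, each side as the set optimised it. The set assigned the saddle point to this reaction with a trained classifier, and it reports no path followed from it at a DFT level.

Take the geometry of the saddle point one bond at a time. For the forming bond the optimised structure has C9-N5 measuring 1.67 Å at the transition state. On that distance, the forecast of 1.75 Å for C9-N5 was 0.08 Å too long, which counts as a hit. For the breaking bond the same structure shows C8-C9 measuring 2.01 Å. The forecast of 1.85 Å for C8-C9 was 0.16 Å too short.

The bond orders tell how much of each bond is there. The analysis assigns a C9-N5 bond order of 0.63 and a C8-C9 bond order of 0.49. The two bonds that only change order show a C8-C1 bond order of 1.20 and a C1-N5 bond order of 1.70. Expressed as shares, C9-N5 stands at 57% of its change in bond order, and C8-C9 stands at 50% of its change in bond order. Over both, on average the two forming and breaking bonds stand at 53% of their change in bond order. As to where the saddle point lies between the two sides: the blind forecast that the transition state would be central holds: the transition state is central.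

That leaves the energies. Comparing product with reactant, the calculation finds a reaction energy that comes to -7.0 kcal/mol. For the way back there is a 66.3 kcal/mol reverse barrier above the product. In the forward direction the data set has a barrier above the reactant that comes to 59.3 kcal/mol. Here the blind forecast of 55.0 kcal/mol for the barrier was 4.3 kcal/mol too low.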